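A: The forecaster saw the structures, the bonds that change, the level and the medium. It saw no number of the calculation.

B: Then start where it started. What is drawn?

A: The step as drawn is `C[N:6]([C:9](c1ccc(Br)cc1)=[O:2])[SiH:5](C)C>>C/[N:6]=[C:9](\c1ccc(Br)cc1)[O:2][SiH:5](C)C`.

B: Read the left side for me.

A: N6 carries a methyl group and Si5, and it is bonded to C9. C9 carries the bromophenyl ring and a double bond to O2. Si5 carries two methyl groups and one hydrogen.

B: And the right side?

A: Si5 is now bonded to O2, and N6 and C9 are joined by a double bond. So Si5-O2 forms and Si5-N6 breaks. N6-C9 rises to a double bond, while C9-O2 drops to a single bond.

B: What do we call it?

A: The step drawn here, read from left to right, is a 1,3-shift of a silyl group from nitrogen to oxygen.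

B: What would someone with only those drawings make of the passage of silicon?

A: The forecaster pictured silicon between nitrogen and oxygen, five-coordinate for a moment. It reasoned that silicon would tolerate that arrangement well.

B: And the price?

A: Partial disruption of the amide delocalization should cost energy, and so should the tight cyclic arrangement itself.

B: The substituents?

A: The forecaster judged that the bromophenyl ring and the methyl group on nitrogen would change the picture little. The small dimethylsilyl group should keep the transition state compact.

B: Where did that lead it?

A: The forecaster guessed one figure for the barrier from those costs. It expected both silicon bonds to be stretched beyond their equilibrium values to a similar degree, and it guessed a length for each. The forecaster concluded that the transition state would be central.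

B: Then to the calculation. How do the two ends of the step stand?

A: The level is ωB97M-V/def2-TZVP//B3LYP-D3(BJ)/def2-SVP in the gas phase and the energies are given in electronic energy, unless something else is named; a barrier is counted from the reactant at its lowest located minimum. Between the two sides the calculation places a 1.8 kcal/mol reaction energy in electronic energy between the separate, relaxed molecules of the two sides at ωB97M-V/def2-TZVP//B3LYP-D3(BJ)/def2-SVP in the gas phase.

B: And the height of the climb?

A: The passage of silicon costs a 12.7 kcal/mol barrier in electronic energy above the reactant at its lowest located minimum at ωB97M-V/def2-TZVP//B3LYP-D3(BJ)/def2-SVP in the gas phase. The blind forecast of 27.0 kcal/mol for the barrier in electronic energy above the reactant at its lowest located minimum at ωB97M-V/def2-TZVP//B3LYP-D3(BJ)/def2-SVP in the gas phase came out 14.3 kcal/mol too high.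

B: Turn to the saddle point. Which bond do you want?

A: Take the one that breaks. The optimised structures have Si5-N6 measuring 1.81 Å at the reactant end of the path and Si5-N6 measuring 2.01 Å at the transition state. The forecast of 2.05 Å for Si5-N6 came out 0.04 Å too long, which counts as a hit.

B: The forming bond?

A: The computed path has Si5-O2 measuring 1.72 Å at the product end of the path and Si5-O2 measuring 1.98 Å at the transition state. The forecast of 1.98 Å for Si5-O2 came out exactly right, which counts as a hit.

B: How far have the bonds come by then?

A: Charges are IAO charges and bond orders are Wiberg bond orders in the IAO basis, at B3LYP-D3(BJ)/def2-SVP. The two bonds at silicon show a bond order of 0.41 for Si5-O2 at the transition state and a bond order of 0.47 for Si5-N6. Around C9 stand a bond order of 1.49 for N6-C9 and a bond order of 1.30 for C9-O2.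

B: Does the charge move with them?

A: For nitrogen the calculation has -0.43 e on N6 at the reactant end of the path and -0.36 e on N6 at the transition state. For oxygen it has -0.49 e on O2 at the reactant end of the path and -0.53 e on O2 at the transition state.

B: And the position along the path, bond by bond?

A: Counted that way, Si5-O2 has covered 55% of the way to its product bond order, and Si5-N6 has covered 41% of the way to its product bond order. On average the two forming and breaking bonds stand at 48% of their change in bond order, with a synchronicity of 0.85 at the transition state. The path has a single stage.

B: Where does that place the saddle point?

A: The blind forecast that the transition state would be central holds: the saddle point is central.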